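`O=[c:5]1[o:9][c:8](-c2cccc(F)c2)[n:6][n:4]1C1CC1`

Notes to self on this one. No bond has to be made between atoms that start apart; two bonds have to break, C8-O9 and N4-C5. The step as drawn: `O=[c:5]1[o:9][c:8](-c2cccc(F)c2)[n:6][n:4]1C1CC1>>O=[C:5]=[O:9].Fc1cccc([C:8]#[N+:6][N-:4]C2CC2)c1`. The step drawn here, read from left to right, is a loss of carbon dioxide from a 1,3,4-oxadiazol-2(3H)-one to a nitrile imine.

The reactant has a five-membered ring. Going round it: C5, O9, C8, N6, N4, and back to C5. O9 links C5 to C8 in the ring, N4 links C5 to N6. C5 carries the carbonyl oxygen, C8 the fluorophenyl group, N4 the cyclopropyl group. Both bonds that break are ring bonds, so the ring comes apart at two places and gives two fragments. C8-O9 and N4-C5 break, and C5 leaves with O9 and the carbonyl oxygen as `O=[C:5]=[O:9]`. C5-O9 rises to a double bond there. What stays behind is the open chain `Fc1cccc([C:8]#[N+:6][N-:4]C2CC2)c1`, with C8 joined to N6 by a triple bond as drawn, a formal plus charge on N6 and a formal minus charge on N4. N6 keeps both C8 and N4; N4 keeps its cyclopropyl group and C8 its fluorophenyl group.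

The open questions sit along the path, so I walk it from the reactant end. The setting, unless another is named: electronic energy, B3LYP-D3(BJ)/def2-SVP, the gas phase, with a barrier measured from the minimum at the reactant end of the path. Bond orders are Wiberg bond orders in the IAO basis.

The two ring bonds to watch are C8-O9 and N4-C5. 2% of the way along the stretch of the path in which the bonds change, the electronic energy at B3LYP-D3(BJ)/def2-SVP in the gas phase lies 15.5 kcal/mol above the minimum at the reactant end of the path; C8-O9 measures 1.51 Å (bond order 0.95), N4-C5 measures 1.38 Å (1.10).

Where does the transition state lie on the stretch over which C8-O9 and N4-C5 break? The transition state comes at 53% of the stretch of the path in which the bonds change. How high is that saddle point? The calculation finds a barrier that comes to 55.7 kcal/mol above the minimum at the reactant end of the path, in electronic energy at B3LYP-D3(BJ)/def2-SVP in the gas phase. Right beside it stands a barrier that comes to 62.4 kcal/mol above the minimum at the reactant end of the path, in electronic energy at ωB97M-V/def2-TZVP//B3LYP-D3(BJ)/def2-SVP in the gas phase.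

Do C8-O9 and N4-C5 change together or one after the other? Along the path C8-O9 changes before N4-C5. At the transition state, N4-C5 is less advanced than C8-O9. Along the path the bonds change in one stage. C8-O9 is half changed at 27% of the stretch of the path in which the bonds change, and N4-C5 is half changed at 55% of that stretch.

Back to C8-O9 and N4-C5. 75% of the way along the stretch of the path in which the bonds change, the electronic energy at B3LYP-D3(BJ)/def2-SVP in the gas phase lies 53.3 kcal/mol above the minimum at the reactant end of the path; C8-O9 measures 2.72 Å (bond order 0.03), N4-C5 measures 1.93 Å (0.33). At 75% of that stretch the path is not yet at its end: the energy there lies 11.8 kcal/mol above the minimum at the product end of the path. The step as a whole comes with a reaction energy that comes to 41.5 kcal/mol between the minima at the two ends of the path, in electronic energy at B3LYP-D3(BJ)/def2-SVP in the gas phase.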